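On seeing the structures, the forecaster pictured a single cyclic event in which methane would add to the two termini of the diene. What does the drawing itself commit to? The reactants are `C/[CH:9]=[C:4](\C)[C:3](N)=[CH2:2]` and `[CH4:1]`, and the product is `C[CH:9](/[C:4](C)=[C:3](/N)[CH3:2])[CH3:1]`. C2-H1 forms. C9-C1 forms. C1-H1 breaks. The reacting atoms make a ring of six atoms at the transition state.

What would have to be known to put a height on the barrier? The forecaster reasoned that the carbon-hydrogen bond of methane is strong and unpolarised, and that methane could do nothing to prepare itself for either terminus. It thought the amino group would let the hydrogen shift toward C2 with some protic character, and that this should take something off the cost. It reasoned that the addition would demand a large distortion of methane and a very bent hydrogen transfer, so the barrier should be high.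

What of the two new bonds? The forecaster expected the hydrogen to have shifted a good deal toward C2 at the transition state. It expected the carbon-carbon contact to be long still, since it thought that carbon-carbon bond formation would come behind hydrogen motion in transfers of this kind. As to position, the forecaster expected a central transition state.

How far apart are the atoms at the saddle point? The calculation gives lengths of 1.24 Å for C2-H1 and 2.59 Å for C9-C1 and 1.67 Å for C1-H1 at the transition state. A distance alone does not say what share of a bond is there, and a definition is needed: charges are IAO charges and bond orders are Wiberg bond orders in the IAO basis, at B3LYP-D3(BJ)/def2-SVP on the data set's geometries. With that definition, the calculation gives a bond order of 0.64 for C2-H1 at the transition state, a bond order of 0.32 for C9-C1 and a bond order of 0.30 for C1-H1. On how far each forming bond has come: C2-H1 has made 68% of its change in bond order, and C9-C1 has made 32% of its change in bond order. For the breaking bond, C1-H1 has made 69% of its change in bond order. On the carbon-carbon bond and the new bond to hydrogen: at the transition state, C9-C1 is less advanced than C2-H1. For the three as a group, on average the three forming and breaking bonds stand at 56% of their change in bond order at the transition state. Where does the charge sit on the transferring pair? The calculation puts 0.16 e on H1 and -0.60 e on C1.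

How high, then, and counted how? In what comes next, energies are given in electronic energy at B3LYP-D3/TZVP in the gas phase, unless something else is named, and a barrier is counted from the separate reactants, each as the data set optimised it on its own. The energies are the RGD1 data set's own, at B3LYP-D3/TZVP; the set assigned the saddle point to this reaction with a trained classifier and reports no path followed from it at a DFT level; bond orders and charges are ours, at B3LYP-D3(BJ)/def2-SVP on the data set's geometries. The calculation gives a barrier in electronic energy at B3LYP-D3/TZVP in the gas phase (above the separate reactants, each as the data set optimised it on its own) that comes to 55.8 kcal/mol. What does the product side return? The calculation gives a -14.0 kcal/mol reaction energy in electronic energy at B3LYP-D3/TZVP in the gas phase (between the molecules of the two sides, each as the data set optimised it on its own). For the way back it gives a 69.8 kcal/mol reverse barrier in electronic energy at B3LYP-D3/TZVP in the gas phase (above the product as the data set optimised it on its own).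

Now the verdicts, item by item. On the barrier: the blind forecast of 62.0 kcal/mol for the barrier in electronic energy at B3LYP-D3/TZVP in the gas phase (above the separate reactants, each as the data set optimised it on its own) lies 6.2 kcal/mol over the calculated value. On the new bond to hydrogen: the blind forecast of 1.45 Å for C2-H1 at the transition state is 0.21 Å longer than the calculated value. On the new carbon-carbon bond: the forecast of 2.15 Å for C9-C1 is 0.44 Å shorter than the calculated value. On the position of the saddle point: the blind forecast that the transition state would be central holds: the saddle point is central.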